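`CN(C)C(=O)[C@@H:8](C)[CH2:9][N+:7](C)(C)[O-:5]`

A dimethylamide group and a methyl group sit on C8, next to the methylene carbon C9, in the reaction `CN(C)C(=O)[C@@H:8](C)[CH2:9][N+:7](C)(C)[O-:5]>>CN(C)C(=O)[C:8](C)=[CH2:9].C[N:7](C)[OH:5]`. As drawn, from left to right, this step is a Cope elimination. C8 also bears the hydrogen H8 and is a stereocentre as drawn. C9 links C8 to N7, a formally positive nitrogen with two methyl groups and the oxygen O5, which carries the formal negative charge. Two bonds break in this step, H8-C8 and C9-N7, and H8 moves onto O5, where H8-O5 forms. Both formal charges are gone in the products. One product, `[CH2:9]=[C:8](C)C(=O)N(C)C`, is an alkene: C8-C9 rises to a double bond, C8 is no longer a stereocentre, and C9 ends as a terminal methylene. The other product, `C[N:7](C)[OH:5]`, is a hydroxylamine in which O5 bears the former H8 and N7 bears two methyl groups and O5. Barriers from the reactant at its lowest located minimum, in electronic energy, in the gas phase, on geometries optimised at B3LYP-D3(BJ)/def2-SVP. This step's barrier reads 17.3 kcal/mol at B3LYP/def2-SVP and 17.7 kcal/mol at B3LYP-D3(BJ)/def2-SVP, a move by +0.4 kcal/mol. Among the 58 steps of its class computed alike the median move is +0.6 kcal/mol; between -0.2 kcal/mol and +1.3 kcal/mol lie eight of ten: this step lies inside that span. The class's median move, +0.6 kcal/mol, is smaller than the allowance, so it is the allowance that counts; the barrier at B3LYP-D3(BJ)/def2-SVP of a next step computed alike is estimated by its barrier at B3LYP/def2-SVP with the class's median added, give or take 0.8 kcal/mol: the sum lay that near in eight of ten or more of the steps counted. Taken as it is, this step's barrier at B3LYP/def2-SVP misses the one at B3LYP-D3(BJ)/def2-SVP by 0.4 kcal/mol; with the median added it reads 17.9 kcal/mol and misses by 0.2 kcal/mol: within the allowance. The 58 steps counted include this step.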